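Student: How high is the barrier for turning `O=C1CC(O)=NO1` into `O=C1CC2(O)ON12`, and what does the transition state look like?

Let us begin with what a forecaster had in hand, and what was missing. It saw the two drawn structures, the list of bonds that change, the method and the medium. It saw no number from the calculation. With labels on the reacting atoms the step reads `O=[C:3]1C[C:4](O)=[N:9][O:8]1>>O=[C:3]1C[C:4]2(O)[N:9]1[O:8]2`. The reactant is a ring of five atoms in which O8 links the carbonyl carbon C3 to N9, and N9 is doubly bonded to C4, the carbon that carries the hydroxyl group. In the product the C3-O8 bond is lost. The C4-O8 bond is new, and so is C3-N9. C4-N9 drops to a single bond. What results is a ring of four atoms and a ring of three atoms that share C4 and N9.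

From these drawings the forecaster reasoned that two small rings on the same pair of atoms should make the product costly in energy. It thought that delocalisation in the reactant would be given up on the way, so the step should run against the energy and the barrier should be high. The forecaster pictured the motion as awkward, with the oxygen expected to swing across the carbon-nitrogen bond while the nitrogen would close onto the carbonyl carbon. Because the product was expected to lie high, the forecaster inferred that the transition state would be late. It expected both new bonds to be far along there. The forecaster assumed that the nitrogen would already stand close to C3, and it thought that the oxygen would still be bridging and would therefore keep the greater distance from C4.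

Now to the calculation, starting with geometry. The reacting atoms C3, O8, C4 and N9 form a ring of four atoms at the saddle point, which has a single imaginary frequency of 441i cm-1. The optimised structure shows C3-N9 at 1.96 Å at the transition state, against C3-N9 at 1.50 Å at the product end of the path. For this nitrogen contact, the blind forecast of 1.75 Å for C3-N9 at the transition state is 0.21 Å shorter than the calculated value. The oxygen's new partner comes next: the geometry has C4-O8 at 1.54 Å, on the way to C4-O8 at 1.37 Å at the product end of the path. The blind forecast of 1.90 Å for C4-O8 at the transition state is 0.36 Å longer than the calculated value. The bond that is being given up can be set beside it: C4-O8 at the transition state, 1.54 Å, is shorter than C3-O8, 1.66 Å.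

How far has each bond come? A word on definitions is needed here: bond orders are Wiberg bond orders in the IAO basis and charges are IAO charges, at B3LYP-D3(BJ)/def2-SVP. By that measure C4-O8 stands at 72% of its change in bond order at the transition state, while C3-N9 stands at 37% of its change in bond order. For the breaking bond, C3-O8 stands at 50% of its change in bond order. Over the whole set, the three forming and breaking bonds have made 53% of their change in bond order on average. On the place of the saddle point between the two ends, the blind forecast that the transition state would be late does not hold: the transition state is central.

The motion across the top can also be asked about. In the calculation C3-N9 makes up 46% of the stretching of the three forming and breaking bonds in the imaginary mode, and C3-O8 makes up 46% of the stretching of the three forming and breaking bonds in the imaginary mode. As for the course of events, along the path the bonds change in one stage, and along the path C3-N9 lags behind C4-O8.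

That leaves the energies, and their convention comes with them: unless something else is named, an energy here is an electronic energy at ωB97M-V/def2-TZVP on geometries from B3LYP-D3(BJ)/def2-SVP in the gas phase, and a barrier is counted from the minimum at the reactant end of the path. Between reactant and product the computation yields a reaction energy in electronic energy between the minima at the two ends of the path at ωB97M-V/def2-TZVP//B3LYP-D3(BJ)/def2-SVP in the gas phase that comes to 44.8 kcal/mol. For the climb itself it gives a barrier in electronic energy above the minimum at the reactant end of the path at ωB97M-V/def2-TZVP//B3LYP-D3(BJ)/def2-SVP in the gas phase that comes to 80.7 kcal/mol. Regarding your question of height, the blind forecast of 58.0 kcal/mol for the barrier in electronic energy above the minimum at the reactant end of the path at ωB97M-V/def2-TZVP//B3LYP-D3(BJ)/def2-SVP in the gas phase lies 22.7 kcal/mol under the calculated value.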